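`c1ccc([C@H:9]([CH:5]=[CH2:6])[O:2][C:4]#[N:7])cc1`

Two bonds carry the step: N7-C6 forms and O2-C9 breaks. In the reactant `c1ccc([C@H:9]([CH:5]=[CH2:6])[O:2][C:4]#[N:7])cc1`, the carbon C9 bears the phenyl ring, the vinyl group C5-C6 and the oxygen O2 of the cyanate group, in which O2 is joined to C4 and C4 is triply bonded to N7. In the product `c1ccc(/[CH:9]=[CH:5]\[CH2:6][N:7]=[C:4]=[O:2])cc1`, the nitrogen N7 sits on the methylene carbon C6, and O2 is bonded to C4 alone. The other four bonds of the chain adjust to this. C4-O2 rises to a double bond, and C9-C5 rises to a double bond. N7-C4 is a triple bond in the reactant and a double bond in the product, and C5-C6 drops to a single bond. The atoms O2, C4, N7, C6, C5 and C9 thus make up the whole of what changes, and at the saddle point the reacting atoms form a ring of six atoms. The cyanate becomes an isocyanate, and the allyl unit is turned end for end.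

The saddle point and the minima on both sides of it were optimised at B3LYP-D3(BJ)/def2-SVP in the gas phase; every other level is a single point on those structures. How high is the barrier of this rearrangement, and by how much does the number differ from level to level? One convention is needed for all energies: unless something else is named, an energy here is an electronic energy at B3LYP-D3(BJ)/def2-SVP in the gas phase, and a barrier is counted from the reactant at its lowest located minimum.

The shifts are taken in the order of the level names, starting with the other level of the same functional family. Going from B3LYP-D3(BJ)/def2-SVP to B3LYP/6-31G(d)//B3LYP-D3(BJ)/def2-SVP, in electronic energy in the gas phase, raises the barrier, counted from the reactant at its lowest located minimum, by 1.1 kcal/mol (this shift includes the effect of dropping the dispersion correction). Three levels with a second functional remain, one for each basis set. Going from B3LYP-D3(BJ)/def2-SVP to ωB97X-D/def2-SVP//B3LYP-D3(BJ)/def2-SVP, in electronic energy in the gas phase, raises the barrier, counted from the reactant at its lowest located minimum, by 7.2 kcal/mol. With the next basis set, going from B3LYP-D3(BJ)/def2-SVP to ωB97X-D/6-311+G(d,p)//B3LYP-D3(BJ)/def2-SVP, in electronic energy in the gas phase, raises the barrier, counted from the reactant at its lowest located minimum, by 4.8 kcal/mol. For the remaining one, going from B3LYP-D3(BJ)/def2-SVP to ωB97X-D/def2-TZVP//B3LYP-D3(BJ)/def2-SVP, in electronic energy in the gas phase, raises the barrier, counted from the reactant at its lowest located minimum, by 5.5 kcal/mol.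

Now the barriers themselves. At the geometry's own level the calculation finds a barrier in electronic energy above the reactant at its lowest located minimum at B3LYP-D3(BJ)/def2-SVP in the gas phase that comes to 11.9 kcal/mol. The single points, in the same order, begin with a barrier in electronic energy above the reactant at its lowest located minimum at B3LYP/6-31G(d)//B3LYP-D3(BJ)/def2-SVP in the gas phase that comes to 13.0 kcal/mol. Next stands a barrier in electronic energy above the reactant at its lowest located minimum at ωB97X-D/def2-SVP//B3LYP-D3(BJ)/def2-SVP in the gas phase that comes to 19.1 kcal/mol. Then comes a barrier in electronic energy above the reactant at its lowest located minimum at ωB97X-D/6-311+G(d,p)//B3LYP-D3(BJ)/def2-SVP in the gas phase that comes to 16.7 kcal/mol. The series closes with a barrier in electronic energy above the reactant at its lowest located minimum at ωB97X-D/def2-TZVP//B3LYP-D3(BJ)/def2-SVP in the gas phase that comes to 17.4 kcal/mol.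

What does the step give back once the isocyanate is made? The optimised minima yield a -33.1 kcal/mol reaction energy in electronic energy between the separate, relaxed molecules of the two sides at B3LYP-D3(BJ)/def2-SVP in the gas phase. The first single point has a -30.2 kcal/mol reaction energy in electronic energy between the separate, relaxed molecules of the two sides at B3LYP/6-31G(d)//B3LYP-D3(BJ)/def2-SVP in the gas phase. It is succeeded by a -33.6 kcal/mol reaction energy in electronic energy between the separate, relaxed molecules of the two sides at ωB97X-D/def2-SVP//B3LYP-D3(BJ)/def2-SVP in the gas phase. The computed value with the next basis set is a -30.8 kcal/mol reaction energy in electronic energy between the separate, relaxed molecules of the two sides at ωB97X-D/6-311+G(d,p)//B3LYP-D3(BJ)/def2-SVP in the gas phase. The remaining entry is a -30.8 kcal/mol reaction energy in electronic energy between the separate, relaxed molecules of the two sides at ωB97X-D/def2-TZVP//B3LYP-D3(BJ)/def2-SVP in the gas phase.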